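`c1ccc([N+:8](=[CH2:2])[O-:4])cc1.C/[CH:5]=[CH:6]/C=O`

One change, and I start there. The group on C6 is formyl in one member and nitro in the other. Nothing else in the two reactions differs. I write out the formyl member: `c1ccc([N+:8](=[CH2:2])[O-:4])cc1.C/[CH:5]=[CH:6]/C=O>>C[C@H:5]1[CH2:2][N:8](c2ccccc2)[O:4][C@@H:6]1C=O`. Now the nitro member: `c1ccc([N+:8](=[CH2:2])[O-:4])cc1.C/[CH:5]=[CH:6]/[N+](=O)[O-]>>C[C@H:5]1[CH2:2][N:8](c2ccccc2)[O:4][C@@H:6]1[N+](=O)[O-]`. The other molecule is the same in both, `c1ccc([N+:8](=[CH2:2])[O-:4])cc1`, with C2 doubly bonded to N8 and O4 singly bonded to N8.

I read the bonds off the drawing. Two bonds form: C2-C5 and O4-C6. C5-C6 drops to a single bond, and C2-N8 drops to a single bond. Each product holds a five-membered ring made of C5, C2, N8, O4 and C6. C5 carries a methyl group. C6 carries the group I changed, and C6 gains a bond in this step. The change therefore sits directly on a reacting atom.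

That leaves three open questions. What does the swap do to the barrier? What does it do to the two new bonds? Where does each step end?

I take the barrier now, and for that I need an energy convention. What follows is electronic energy at ωB97M-V/def2-TZVP on geometries from B3LYP-D3(BJ)/def2-SVP in the gas phase, with each barrier counted from the separated molecules, wherever nothing else is named. On the barrier itself, going from the formyl member to the nitro member lowers the barrier in electronic energy above the separated molecules at ωB97M-V/def2-TZVP//B3LYP-D3(BJ)/def2-SVP in the gas phase by 1.2 kcal/mol, from 7.2 kcal/mol to 6.0 kcal/mol.

Next come the transition states, one member at a time. I want to know how far each new bond has come. By bond order is meant the Wiberg bond order in the IAO basis, at B3LYP-D3(BJ)/def2-SVP. The changed group stands on C6, so I ask about O4-C6 and set it beside C2-C5. For the formyl member, the calculation is clear: at the transition state of the formyl member, C2-C5 is further along than O4-C6. I turn to the nitro member and ask the same thing of the same pair: at the transition state of the nitro member, O4-C6 is less advanced than C2-C5.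

How do the two members compare in bond progress, bond by bond? The two members are about the same in the mean share of their change in bond order that the two forming bonds have made, the share of its change in bond order that C2-C5 has made, the share of its change in bond order that O4-C6 has made and the synchronicity, all at the transition state. And where on the path does each saddle point stand? In the calculation, the transition state is early in both members.

Now the end of the step. I compare the two ring products, each measured against its own separated molecules. The reaction energy in electronic energy between the separate, relaxed molecules of the two sides at ωB97M-V/def2-TZVP//B3LYP-D3(BJ)/def2-SVP in the gas phase for the formyl member, -33.0 kcal/mol, is higher than that for the nitro member, -39.6 kcal/mol.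

One last look at the barrier. I read a second pair of values, from the method that produced the geometries. The barrier in electronic energy above the separated molecules at B3LYP-D3(BJ)/def2-SVP in the gas phase for the formyl member, -0.2 kcal/mol, and that for the nitro member, -1.0 kcal/mol, are about the same.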